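`C=C/[CH:4]=[N+:9](\C)[CH2-:2].CO[C:5]#[CH:1]>>C=C[C@@H:4]1[N:9](C)[CH2:2][C:5](OC)=[CH:1]1`

`C=C/[CH:4]=[N+:9](\C)[CH2-:2].Br[C:5]#[CH:1]>>C=C[C@@H:4]1[N:9](C)[CH2:2][C:5](Br)=[CH:1]1`

The two reactions shown share their class: either one, taken from left to right as drawn, is a 1,3-dipolar cycloaddition of an azomethine ylide to an alkyne.

The single change between the two structures is one group: the methoxy member carries a methoxy group where the bromo member carries a bromine atom. On the left-hand side of each reaction stand two molecules. One is the same azomethine ylide in both members: C4 carries a vinyl group and is double-bonded to N9, and N9 bears the formal positive charge, a methyl group and C2, a methylene end with the formal negative charge. The other is a terminal alkyne with a triple bond between C1 and C5, a hydrogen on C1 and the changed group on C5. The right-hand side of each reaction is a single molecule, a five-membered ring of N9, C2, C5, C1 and C4 with no formal charges. The bonds that it has and the left-hand side lacks are C4-C1 and C2-C5. C4-N9 drops to a single bond, and C1-C5 drops to a double bond. The changed group is bonded directly to C5 on both sides, and C5 is an atom whose bonds change: an alkyne carbon on the left, and on the right a ring carbon holding the new C2-C5 bond and the double bond to C1.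

The reaction energies compared are electronic ones, for the gas phase; for both members the reaction energy is taken between the separate, relaxed molecules of the two sides, right-hand side less left-hand side; the structures of reactants and products were optimised once, at B3LYP-D3(BJ)/def2-SVP, and both levels use them; which member has the lower, that is the more negative, reaction energy is said only for differences above 1.0 kcal/mol. At M06-2X/def2-TZVP, -87.4 kcal/mol is computed as the reaction energy of the methoxy member, -83.8 kcal/mol as that of the bromo member: the methoxy member is lower in reaction energy by 3.6 kcal/mol. The methoxy member's reaction energy at ωB97M-V/def2-TZVP amounts to -94.4 kcal/mol, the bromo member's to -90.6 kcal/mol; the two differ by 3.8 kcal/mol, with the methoxy member the lower. Run the bromo member's reaction forwards and the methoxy member's backwards, on paper: the energy of that exchange is the bromo member's reaction energy less the methoxy member's. As the level changes, the methoxy member's reaction energy shifts by -7.0 kcal/mol, the bromo member's by -6.8 kcal/mol; with its sign, the difference is +3.6 kcal/mol before and +3.8 kcal/mol after the change, 0.2 kcal/mol apart. From 582 reactions of this class 876 pairs were formed and counted: signs aside, the median is 5.6 kcal/mol for a reaction energy's shift and 0.4 kcal/mol for a difference's change, and 0.9 kcal/mol bounds the change in eight pairs out of ten; a lower member is named at M06-2X/def2-TZVP in 762 pairs; at ωB97M-V/def2-TZVP that member stays lower in 750, gives way in none, and the call is too close in 12; the pairs counted for the class include this pair. If a pair is a new one of this class, the difference at M06-2X/def2-TZVP serves as the estimate at ωB97M-V/def2-TZVP, to within 0.9 kcal/mol eight times out of ten; of the 762 ranked pairs the ranking survives in 750; one reaction energy alone shifts by 5.6 kcal/mol in the median, at least double the 0.4 kcal/mol of a difference; agreement between the two settings is counted; the accuracy of either level is a separate matter. This pair: a change of 0.2 kcal/mol in the difference, within the 0.9 kcal/mol that covers eight pairs in ten; at M06-2X/def2-TZVP as at ωB97M-V/def2-TZVP, the lower reaction energy belongs to the methoxy member.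

How often such an estimate holds was counted on some computed cases of the class; for further cases it may hold less often.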